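Start with what sits on the benzene ring in the reaction as drawn, and keep your eye on the two neighbouring groups: `CCOc1cccc[c:8]1[N+:4]#[C-:1]>>CCOc1cccc[c:8]1[C:1]#[N:4]`. As drawn, from left to right, this step is a rearrangement of an isocyanide to a nitrile.

On the left you have a ring of six carbons, four of them carrying a hydrogen each. What does the ring carbon C8 carry? It carries N4, the nitrogen of the isocyanide group, and through N4 the terminal carbon C1. The ring carbon right next to C8 carries the ethoxy group, bound to the ring through its oxygen.

Now read the formal charges. N4 is drawn with a plus and C1 with a minus, and a triple bond joins the two atoms. C1 has N4 as its one neighbour, and N4 has two neighbours, C8 and C1.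

How many molecules take part? One goes in and one comes out, with the same atoms on both sides of the arrow.

Which bonds have to change? You need two: C8-C1 forms and C8-N4 breaks. Look at what stays off that list. A triple bond between C1 and N4 is drawn on both sides of the arrow, and the ethoxy group and the ring hydrogens appear unchanged.

What is new in the product, then? C8 now bears C1, the group on the ring is a cyano group with N4 as its terminal atom, and neither C1 nor N4 carries a formal charge.

On geometries from B3LYP-D3(BJ)/def2-SVP throughout: electronic energies in the gas phase, with barriers from the reactant at its lowest located minimum. At B3LYP-D3(BJ)/def2-SVP this step's barrier is 44.0 kcal/mol, at ωB97M-V/def2-TZVP 39.6 kcal/mol: a move by -4.4 kcal/mol. Eight of ten of the 192 steps of its class computed alike show a move between -5.7 kcal/mol and -4.8 kcal/mol, with a median of -5.0 kcal/mol: this step lies over the upper end of that span. For a next step of this class computed alike: add the class's median to the barrier at B3LYP-D3(BJ)/def2-SVP and allow for 0.7 kcal/mol: so near the sum came to the barrier at ωB97M-V/def2-TZVP in eight of ten or more of these steps. Tried on this step: 39.0 kcal/mol expected, 39.6 kcal/mol found at ωB97M-V/def2-TZVP: off by 0.6 kcal/mol, inside the allowance.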